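Groups on the reacting atoms, straight off the drawing `C/[N+:2]([CH2-:6])=[CH:3]\[C:8](C)=O.C[C:4]#[C:5]CC#N>>C[N:2]1[CH2:6][C:4](C)=[C:5](CC#N)[C@@H:3]1[C:8](C)=O`: C3 carries one hydrogen and an acetyl group with C8 as its carbonyl carbon, N2 carries a methyl group, and C6 is a methylene end with two hydrogens. On the alkyne, C4 carries a methyl group and C5 a cyanomethyl group, whose cyano group stands one carbon away from C5. As drawn, from left to right, this step is a 1,3-dipolar cycloaddition of an azomethine ylide to an alkyne. The ylide is a chain of three atoms, C6, N2 and C3, with the formal positive charge on N2, the formal negative charge on C6 and a double bond between N2 and C3. The alkyne has different groups at its two ends, so two pairings of ends are open, and the drawing takes one: C3 pairs with C5 and C6 with C4. Two bonds form, C3-C5 and C6-C4. C5-C4, a triple bond in the alkyne, is a double bond in the product. The new ring has five members, N2, C6, C4, C5 and C3, and it carries no formal charges. N2 now bears three single bonds, C3 is a stereocentre with its two ring bonds, a hydrogen and the acetyl group, and C4 and C5 form the ring's double bond. B3LYP-D3(BJ)/def2-SVP for energies, geometries and harmonic frequencies alike, ideal gases at 298.15 K and 1 atm each; in this class two molecules meet at the saddle point, and barriers count from the separated molecules. To reach a free energy of activation the electronic barrier is corrected for zero-point energy, for thermal enthalpy and, through minus the temperature times its change, for entropy. The electronic barrier of this step, 2.0 kcal/mol, becomes 16.4 kcal/mol in free energy: the correction amounts to +14.4 kcal/mol. Two molecules become one unit at the saddle point, so free motion turns into vibration: the entropy term alone comes to +13.5 kcal/mol. Among 209 steps of this class the correction runs from +11.9 kcal/mol to +15.4 kcal/mol in four cases of five, with +13.2 kcal/mol as its median; the step told here lies inside that range. The class's lesson for a further step: electronic barrier plus 13.2 kcal/mol for the barrier in free energy; a margin of 2.2 kcal/mol covered at least four in five counted steps. For this step the sum is 15.2 kcal/mol, the computed barrier 16.4 kcal/mol: a gap of 1.2 kcal/mol, inside the margin.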